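Reading the drawing of `C1COC(C[CH:3]=[O+:4][BH3-:6])O1`: C3 is a formyl carbon, carrying one hydrogen and a methylene group, and double-bonded to O4. O4 carries a formal positive charge and is joined to B6, a boron with a formal negative charge and three hydrogens, one of them H6. The methylene group on C3 leads on to a carbon of a five-membered ring made of three carbons and two oxygens; this ring carbon bears both ring oxygens and one hydrogen. The molecule is an aldehyde with borane bound at its carbonyl oxygen. In this step H6 moves across: the B6-H6 bond breaks, the new H6-C3 bond forms, and C3-O4 drops to a single bond. The product `C1COC(C[CH2:3][O:4][BH2:6])O1` has two hydrogens on C3, and O4 now links C3 to a boron bearing two hydrogens, with no formal charge on O4 or B6.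

The numbers of 44 reactions of our own computing, each, as drawn, a hydride shift from boron to carbon in the Lewis adduct of a borane and a carbonyl compound, stand together on a card (a summary in numbers, counted over reactions of one class) of this reaction's class; without exception they start from the adduct of an aldehyde whose formyl group stands on a CH2 group, and borane or dimethylborane, and have their barrier counted from that adduct, not from the free reactants. Electronic energies throughout, at ωB97M-V/def2-TZVP//B3LYP-D3(BJ)/def2-SVP in the gas phase; barriers are measured from the minimum at the reactant end of the path. Half of the card's barriers lie under 12.6 kcal/mol, half over it; the middle eight tenths reach from 9.7 kcal/mol to 14.0 kcal/mol. The card's test on itself: each member is left out in turn and given the median of the others; the mean absolute error is 1.6 kcal/mol, and 73% of the estimates lie within two kcal/mol. For this reaction, left out of the count, the card says 12.5 kcal/mol. For this reaction the calculation gives a barrier of 13.4 kcal/mol. Against the card's middle eight tenths this barrier lies inside the span. The estimate stands 0.9 kcal/mol too low, which is smaller than the 1.6 kcal/mol that the card errs by on the mean. At the saddle point, the card has H6-C3 between 1.92 Å and 2.12 Å in eight of ten reactions and estimates 2.03 Å; calculated: 2.11 Å; the card has B6-H6 between 1.24 Å and 1.26 Å in eight of ten reactions and estimates 1.25 Å; calculated: 1.24 Å.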